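Here is the step, drawn whole: `[Pd:5]<-1([c:3]2ncnc3c2ncn3C[C@@]23c4ccccc4[C@H](O3)C=C2)([Br:4])(<-[P:6](C)(C)C)<-[CH2:1]=[CH2:2]1>>[Pd:5]<-12([Br:4])(<-[c]34[c:3]1([CH2:1][CH2:2]2)ncnc4n(cn3)C[C@@]12c3ccccc3[C@@H](C=C1)O2)<-[P:6](C)(C)C`

Both energies and geometries come from OrbMol v2, a neural network potential.

Start at the far end of the drawing, at the benzene ring. It is fused to a six-membered ring that carries an oxygen bridge and a carbon-carbon double bond. From a bridgehead carbon of that ring, a methylene group runs to a nitrogen of a purine. Walk on through the purine and you reach C3, which is bonded to Pd5. You have arrived at the metal. Arrows in the drawing mark atoms through which ligands lend electrons to the metal, and neighbouring carbons with arrows are held side-on as one unit. What else sits there? In the starting complex Pd5 carries trimethylphosphine and bromide. The remaining ligand is ethene, with its carbons labelled C1 and C2.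

What happens here is the shift of an aryl carbon from palladium to a bound alkene. Which atoms take part? As drawn, C3-C1 forms, Pd5-C1 breaks, C2-C1 drops from a double to a single bond, Pd5-C2 becomes a σ bond and Pd5-C3 loosens.

Now ask what the drawing leaves open. Which ligand lies opposite which on the metal? On Pd5, C3 lies opposite Br4 at the start and C2 opposite P6 at the end, and no rearranged form was examined. Must the ethene turn before it can reach C3? The alkene starts in the plane of the other ligands, so no turn from an upright form is in the barrier. And where does the purine finish? The ring that moved stays on Pd5 at the end, side-on through C3 and its neighbour.

Let us follow the shape. How far apart are C3 and C1? At the saddle point C3-C1 stands at 1.87 Å; it is 2.67 Å before the step and 1.51 Å after the step. Does the metal let go of C3? Pd5-C3 goes from 1.99 Å before the step to 2.11 Å at the saddle. What about C1? Before the step Pd5-C1 is 2.35 Å, at the saddle point 2.29 Å, after the step 2.69 Å. What becomes of the ethene carbons? C2-C1 is 1.35 Å before the step, 1.44 Å at the saddle point and 1.52 Å after the step. Pd5-C2 passes from 2.05 Å in the transition structure to 2.03 Å after the step. And the ligands that stay? Pd5-P6 is 2.35 Å in the transition state, against 2.27 Å before the step and 2.42 Å after the step. Pd5-Br4 comes to 2.47 Å in the transition structure, against 2.54 Å before the step and 2.44 Å after the step. The angle P6-Pd5-Br4 passes from 86° through 90° at the transition state to 89°.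

Just this one step of the cycle was computed. Next come the energies, and you need a note on how to read them. OrbMol v2 approximates ωB97M-V/def2-TZVPD, and a small network trained at that level on like steps corrected its electronic energies. Keep one convention in mind as well. Gas-phase electronic energy is meant, counted from the starting minimum, if nothing else is said. The path passes over a saddle point 17.4 kcal/mol above the start in electronic energy. The barrier is that of a single initial conformer. Beside it stands 18.5 kcal/mol as the free energy of activation at 298 K and one atmosphere (Grimme's treatment of low modes). Thermal terms were taken from the uncorrected potential. Where does the path finish? The end lies 2.1 kcal/mol above the start in electronic energy. In free energy at 298 K, the end minus the start is 3.1 kcal/mol.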